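To the forecaster, the first thing in view was a linear dipole with a reactive methylene end, set against a double bond carrying a nitro group. The step in question is `[CH:6]#[N+:9][CH2-:4].O=[N+]([O-])[C:5]1=[CH:3]CCC1>>O=[N+]([O-])[C@@:5]12CCC[C@@H:3]1[CH2:4][N:9]=[CH:6]2`. The step drawn here, read from left to right, is a 1,3-dipolar cycloaddition of a nitrile ylide to an alkene. In the drawing, partner A is `[CH:6]#[N+:9][CH2-:4]`, which bears C4, C6 and N9, and partner B is `O=[N+]([O-])[C:5]1=[CH:3]CCC1`, which bears C3 and C5. The formal positive charge stands on N9 and the formal negative charge on C4, and C6 is the carbon triple-bonded to N9 at the other end of the chain. Partner B has a ring of five atoms. C5 and C3 are the two carbons of its double bond: C5 carries the nitro group, and C3 carries a hydrogen. Two bonds form, C6-C5 and C4-C3, while C5-C3 drops to a single bond and C6-N9 drops to a double bond. The two partners end up joined through a new ring, fused to the old one at C5 and C3.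

The forecaster reasoned, probably mistakenly, that C4 would be the nucleophilic end of the dipole; in a nitrile ylide that end is usually the nitrile carbon, here C6. On the same premise about C4, it thought that C6 would be the weakly reactive electrophilic end. The nitro group on C5 was expected to pull density out of the double bond and make C3 the electrophilic site. The forecaster reasoned that C5 would take up negative charge with help from the nitro group. It concluded that charge should flow from the filled orbital of the dipole into the empty orbital of the alkene. The forecaster judged that C4-C3 would stand at a partly formed distance at the saddle point and that C6-C5 would stay longer. The forecaster reasoned that a reactive dipole and an activated alkene should lower the climb from the complex of the two. Bending the linear ylide should add to that climb. It concluded that two new bonds, one of them hardly started, would put the transition state early on the path.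

The saddle point in the calculation has a single imaginary frequency of 368i cm-1. Along the path the bonds change in one stage. The optimised structure at that point has C6-C5 measuring 2.48 Å at the transition state. The forecast of 2.75 Å for C6-C5 is 0.27 Å longer than the calculated value. The other new bond appears as C4-C3 measuring 2.40 Å. The forecast of 2.15 Å for C4-C3 is 0.25 Å shorter than the calculated value. The drawn product supplies the scale for both distances, with C6-C5 measuring 1.52 Å at the product end of the path and C4-C3 measuring 1.55 Å. Of the stretching of the two forming bonds in the imaginary mode, C4-C3 makes up 62%.

With the geometry in hand, the energies can be taken up. Energies are given in electronic energy at ωB97M-V/def2-TZVP//B3LYP-D3(BJ)/def2-SVP in the gas phase and a barrier is counted from the complex of the two partners, unless something else is named. The orbitals of the two partners deserve a look beforehand. The gap from the HOMO of partner A to the LUMO of partner B at B3LYP-D3(BJ)/def2-SVP, 3.4 eV, is smaller than the gap from the HOMO of partner B to the LUMO of partner A at B3LYP-D3(BJ)/def2-SVP, 7.2 eV. Reaching the saddle-point geometry has a price for each partner. The electronic distortion energy of partner B at B3LYP-D3(BJ)/def2-SVP in the gas phase, 4.8 kcal/mol, is smaller than that of partner A, 9.9 kcal/mol. Set against that cost is an electronic interaction energy of -15.7 kcal/mol between the two distorted partners at the transition state at B3LYP-D3(BJ)/def2-SVP in the gas phase. The climb itself comes to a barrier of 8.2 kcal/mol in electronic energy above the complex of the two partners at ωB97M-V/def2-TZVP//B3LYP-D3(BJ)/def2-SVP in the gas phase. The blind forecast of 9.0 kcal/mol for the barrier in electronic energy above the complex of the two partners at ωB97M-V/def2-TZVP//B3LYP-D3(BJ)/def2-SVP in the gas phase lies 0.8 kcal/mol over the calculated value and counts as a hit. For the whole step the calculation gives a -71.5 kcal/mol reaction energy in electronic energy between the minima at the two ends of the path at ωB97M-V/def2-TZVP//B3LYP-D3(BJ)/def2-SVP in the gas phase.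

The electronic structure of the saddle point remains. Charges are IAO charges and bond orders are Wiberg bond orders in the IAO basis, at B3LYP-D3(BJ)/def2-SVP. The new bonds appear as C6-C5 with a bond order of 0.18 at the transition state and C4-C3 with a bond order of 0.26. Among the bonds of the partners, the same structure has C5-C3 with a bond order of 1.56 and N9-C4 with a bond order of 1.45. Between the two molecules, partner A has given up 0.17 e of charge at the transition state, and partner B has taken up 0.17 e of charge at the transition state. On average the two forming bonds stand at 22% of their change in bond order at the transition state, and the structure has a synchronicity of 0.82 at the transition state. The blind forecast that the transition state would be early holds: the saddle point is early.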